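Which bonds have to be made and broken in `c1cc([C:9]([C:2]2=[C:7]([CH3:1])CCC2)=[O:5])ccn1>>c1cc(/[C:9](=[C:2]2\CCC[C:7]2=[CH2:1])[OH:5])ccn1`?

The bond to make is H1-O5, and the bond to break is H1-C1. The step drawn here, read from left to right, is a [1,5] sigmatropic shift of hydrogen from a methyl group, cis to the carbonyl group, to the oxygen of an enone or enal, giving a dienol.

Start with the reactant, `[CH3:1][C:7]1=[C:2]([C:9](=[O:5])c2ccncc2)CCC1`, which is a ketone. Its carbonyl carbon C9 is double-bonded to O5 and carries two further groups: a pyridine ring, joined through the ring carbon para to the nitrogen, and a cyclopentene ring, joined through its alkene carbon C2. The other alkene carbon of that ring is C7, which bears the methyl carbon C1. H1 is one of the three hydrogens on C1, and O5 bears no hydrogen in the reactant. The atoms that link the two ends of the shift form the chain C1, C7, C2, C9, O5.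

Along that chain, C1-C7 rises to a double bond, C7-C2 drops to a single bond, C2-C9 rises to a double bond, and C9-O5 drops to a single bond. The product, `[CH2:1]=[C:7]1CCC/[C:2]1=[C:9](/[OH:5])c1ccncc1`, has a hydroxyl group at O5, which now bears the former H1, and a terminal methylene group at C1. C9 now bears the hydroxyl group and the pyridine ring.

The class here is one where one molecule passes through the saddle point; the barriers stand above the reactant at its lowest located minimum, and B3LYP-D3(BJ)/def2-SVP supplied energies, geometries and harmonic frequencies, for an ideal gas at 298.15 K and 1 atm. To the electronic barrier are added the changes in zero-point energy and thermal enthalpy and the entropy term, which is minus the temperature times the change in entropy. This step has an electronic barrier of 28.1 kcal/mol; in free energy it stands at 26.3 kcal/mol: a correction of -1.8 kcal/mol. The median of the corrections over 225 counted steps of this class is -1.6 kcal/mol; between -2.0 kcal/mol and -1.2 kcal/mol lie four of five; the step told here lies inside that range. A margin of 0.4 kcal/mol around the electronic barrier less 1.6 kcal/mol took in at least four in five of these steps: keep it for a further step. The rule's answer for this step is 26.5 kcal/mol, the calculated barrier 26.3 kcal/mol; they part by 0.2 kcal/mol: inside the margin.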